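What can be trusted before any number arrives? Only the structures as drawn: `c1(c(cc(c[c:7]1)-c1ccccc1)NC(CCC1CCCC1)=O)OC[CH:5]=[CH2:2]>>c1ccc(-c2c[c:7]3[CH2:2][CH:5]COc3c(NC(=O)CCC3CCCC3)c2)cc1`. C7 is a ring carbon that carries no hydrogen, and its ring neighbour bears the ether oxygen. Beyond that oxygen come a methylene carbon, then C5 and the terminal carbon C2, joined by a double bond. The amide nitrogen stands on the adjacent ring carbon, and the phenyl group sits on another ring carbon. The step is an attack of an aryl radical on an allyl group that makes a six-membered ring. One bond forms, C2-C7, and C2-C5 becomes single.

What would one make of this from the structures alone? The forecaster reasoned that an aryl radical would be very reactive and high in energy. It expected additions of this kind to have intrinsically small barriers. The forecaster thought the short tether would add some cost, since the allyl chain would have to twist toward C7. The amide and phenyl groups should matter little, being remote. The forecaster expected an early transition state, so the forming bond should be long.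

How long, then, are the two bonds at the transition state? The computed structure has C2-C7 measuring 2.32 Å at the transition state and C2-C5 measuring 1.34 Å in the transition state. The forecast of 2.32 Å for C2-C7 is exactly the calculated value. Each length needs a reference. The optimised structures show C2-C5 at 1.32 Å at the start of the path, set against C2-C5 measuring 1.48 Å at the path's end. For the new bond they show C2-C7 of length 1.51 Å at the end of the path.

A sceptic next asks what an energy stands for: the zero is the path's first minimum, in gas-phase electronic energy. The source of the energies and geometries is a neural network potential named OrbMol v2. How high is the step? The climb comes out as a barrier of 7.4 kcal/mol. The blind forecast of 6.5 kcal/mol for the barrier lies 0.9 kcal/mol under the calculated value. Where does the step finish in energy? The calculation shows a reaction energy of -38.5 kcal/mol from one end of the path to the other. The path began from one initial conformer. The potential imitates ωB97M-V in def2-TZVPD.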